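The reaction `COC(=O)C[C@:6]1(C)[CH2:2][O:1][C:7]1=O>>COC(=O)C[C:6](C)=[C:7]=O.[CH2:2]=[O:1]` demands two bond cleavages, C6-C2 and O1-C7. No bond forms between atoms that are unconnected in the reactant. Two bonds that survive gain order instead: C6-C7 rises to a double bond, and C2-O1 rises to a double bond. The reactant, `COC(=O)C[C@:6]1(C)[CH2:2][O:1][C:7]1=O`, holds a four-membered ring. Within that ring, C6 is bonded to C2 and C7, and O1 links C2 to C7. C6 is a quaternary centre: beyond its two ring neighbours it carries a methyl group and a methylene group that leads on to the methyl ester. C2 is a ring methylene group. C7 is a carbonyl carbon and keeps its exocyclic oxygen. Cutting the two bonds divides the ring into two pairs of atoms: C6 with C7, which end up in `COC(=O)C[C:6](C)=[C:7]=O`, and C2 with O1, which end up as `C=O`. The methyl group and the ester side chain stay on C6, and the list of changing bonds includes none of theirs.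

As drawn, from left to right, this step is a [2+2] cycloreversion of a beta-lactone to a ketene and a carbonyl compound.

Several questions stay open from the structures alone. Where along the path does the transition state lie? How high does it stand above the reactant end? Do C6-C2 and O1-C7 change together or one after the other, and does the path have one stage or more?

For the energies that follow, barriers are counted from the minimum at the reactant end of the path; unless something else is named they are given in electronic energy, in the gas phase, at B3LYP-D3(BJ)/def2-SVP. By bond order is meant the Wiberg bond order in the IAO basis. On the climb, attention goes to the two ring bonds that must break, C6-C2 and O1-C7, and to the energy at the same point. At 24% of the stretch of the path in which the bonds change the electronic energy at B3LYP-D3(BJ)/def2-SVP in the gas phase is 27.5 kcal/mol above the minimum at the reactant end of the path, with C6-C2 at 1.68 Å (bond order 0.89), O1-C7 at 1.40 Å (0.94).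

The next thing to locate is the saddle point of this path. The transition state lies at 69% of the stretch of the path in which the bonds change. Judged by how far the bond changes have come, the transition state is late. The saddle point stands at a barrier of 60.4 kcal/mol in electronic energy above the minimum at the reactant end of the path at B3LYP-D3(BJ)/def2-SVP in the gas phase. Right beside it stands a barrier of 64.2 kcal/mol in electronic energy above the minimum at the reactant end of the path at ωB97M-V/def2-TZVP//B3LYP-D3(BJ)/def2-SVP in the gas phase.

The two breaking bonds come up next, each with its own midpoint of change along the same stretch. C6-C2 is half changed at 61% of the stretch of the path in which the bonds change, and O1-C7 is half changed at 58% of that stretch. Along the path the bonds change in one stage.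

Past the saddle point, the same two ring bonds and the energy are again what there is to look at. At 74% of the stretch of the path in which the bonds change the electronic energy at B3LYP-D3(BJ)/def2-SVP in the gas phase is 59.7 kcal/mol above the minimum at the reactant end of the path, with C6-C2 at 2.25 Å (bond order 0.27), O1-C7 at 2.03 Å (0.23). The point at 74% of that stretch is not the path's end: its energy stands 26.2 kcal/mol above the minimum at the product end of the path. The step comes with a 33.5 kcal/mol reaction energy in electronic energy between the minima at the two ends of the path at B3LYP-D3(BJ)/def2-SVP in the gas phase.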